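`CS(=O)(=O)[N:9]=[N+:3]=[N-:8].Brc1ccc([C:6]#[CH:5])cc1`

Two bonds have to be made, N9-C6 and N8-C5, and none has to be broken outright, in the reaction `CS(=O)(=O)[N:9]=[N+:3]=[N-:8].Brc1ccc([C:6]#[CH:5])cc1>>CS(=O)(=O)[n:9]1[n:3][n:8][cH:5][c:6]1-c1ccc(Br)cc1`. The step drawn here, read from left to right, is a 1,3-dipolar cycloaddition of an azide to an alkyne.

The azide, `CS(=O)(=O)[N:9]=[N+:3]=[N-:8]`, is methanesulfonyl azide: a sulfur atom bears a methyl group and two oxygens, and its fourth bond runs to a chain of three nitrogens. N9 is the nitrogen attached to sulfur, N3 is the central nitrogen with a formal positive charge, and N8 is the terminal nitrogen with a formal negative charge. N9-N3 and N3-N8 are both drawn as double bonds. The alkyne, `[CH:5]#[C:6]c1ccc(Br)cc1`, carries its triple bond, C6-C5, on a benzene ring. C5 is the end carbon and bears one hydrogen. C6 is the inner carbon and bears the ring, and a bromine stands para to C6 on that ring. The pairing as drawn pUts N9 with C6 and N8 with C5, so the nitrogen that bears the sulfonyl group meets the carbon that bears the aryl group, and the terminal nitrogen meets the carbon that bears the hydrogen. At the saddle point the reacting atoms form a ring of five atoms. What is new in `CS(=O)(=O)[n:9]1[n:3][n:8][cH:5][c:6]1-c1ccc(Br)cc1` is a triazole ring of five atoms, drawn without formal charges: N9 now bears the sulfonyl group and C6, C6 bears the bromophenyl group, and C5 bears its hydrogen and N8.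

Electronic energies in the gas phase, barriers from the separated molecules; both levels on geometries from B3LYP-D3(BJ)/def2-SVP. This step's barrier is 12.3 kcal/mol at B3LYP-D3(BJ)/def2-SVP and 20.3 kcal/mol at ωB97M-V/def2-TZVP: it moves by +8.0 kcal/mol. Of its class 125 steps are computed alike: for them that move has a median of +5.8 kcal/mol, and eight of ten lie between +5.1 kcal/mol and +6.7 kcal/mol: this step lies over the upper end of that span. A next step of this class computed alike: its barrier at B3LYP-D3(BJ)/def2-SVP plus the class's median, give or take 0.9 kcal/mol, is what to expect at ωB97M-V/def2-TZVP: it held in eight of ten or more of these steps. Tried on this step: 18.1 kcal/mol expected, 20.3 kcal/mol found at ωB97M-V/def2-TZVP: off by 2.2 kcal/mol, outside the allowance.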